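Before any number is trusted, what do the drawn structures say? The five-membered ring of `Br[c:8]1[cH:9][cH:2]o[cH:4]1` holds one oxygen, and that oxygen is flanked by C2 and C4. Bromine sits on C8, the direct neighbour of C4, while C9, the neighbour of C2, carries only hydrogen. In `CC/[CH:6]=[CH:5]/C=O` the alkene C5-C6 bears the aldehyde group on C5 and an ethyl group on C6.

The product `CC[C@H:6]1[C@@H:4]2O[C@@H:2]([CH:9]=[C:8]2Br)[C@@H:5]1C=O` tells which bonds are made. C2-C5 forms and C4-C6 forms, so the oxygen ends up as a bridge between C2 and C4. C9-C8 rises to a double bond, with bromine still on C8. C5-C6 drops to a single bond. At the saddle point the reacting atoms form a ring of six atoms, and its shape is exo, with the aldehyde carbonyl s-cis to the C5-C6 double bond. The saddle point and the minima on both sides were optimised at B3LYP-D3(BJ)/def2-SVP; every other level named below is a single point on those geometries.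

How high is the barrier, and how does the number depend on the level that is asked? A convention has to be fixed before an answer means anything: unless something else is named, an energy here is an electronic energy at B3LYP-D3(BJ)/def2-SVP in the gas phase, and a barrier is counted from the separated molecules.

With that settled, the calculation at the geometry's own level finds a barrier of 16.2 kcal/mol in electronic energy above the separated molecules at B3LYP-D3(BJ)/def2-SVP in the gas phase. What comes out with the two other basis sets? One of them yields a barrier of 15.5 kcal/mol in electronic energy above the separated molecules at B3LYP-D3(BJ)/6-31G(d)//B3LYP-D3(BJ)/def2-SVP in the gas phase. The other yields a barrier of 20.2 kcal/mol in electronic energy above the separated molecules at B3LYP-D3(BJ)/def2-TZVP//B3LYP-D3(BJ)/def2-SVP in the gas phase. Next stands a barrier of 12.9 kcal/mol in electronic energy above the separated molecules at PBE0-D3(BJ)/def2-SVP//B3LYP-D3(BJ)/def2-SVP in the gas phase. The remaining level returns a barrier of 20.6 kcal/mol in electronic energy above the separated molecules at ωB97M-V/def2-TZVP//B3LYP-D3(BJ)/def2-SVP in the gas phase.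

What does the product side look like at the same levels? At the geometry's own level the step has a reaction energy of -8.7 kcal/mol in electronic energy between the separate, relaxed molecules of the two sides at B3LYP-D3(BJ)/def2-SVP in the gas phase. The single points bring a reaction energy of -10.5 kcal/mol in electronic energy between the separate, relaxed molecules of the two sides at B3LYP-D3(BJ)/6-31G(d)//B3LYP-D3(BJ)/def2-SVP in the gas phase and a reaction energy of -3.9 kcal/mol in electronic energy between the separate, relaxed molecules of the two sides at B3LYP-D3(BJ)/def2-TZVP//B3LYP-D3(BJ)/def2-SVP in the gas phase. Then come a reaction energy of -17.5 kcal/mol in electronic energy between the separate, relaxed molecules of the two sides at PBE0-D3(BJ)/def2-SVP//B3LYP-D3(BJ)/def2-SVP in the gas phase and a reaction energy of -13.3 kcal/mol in electronic energy between the separate, relaxed molecules of the two sides at ωB97M-V/def2-TZVP//B3LYP-D3(BJ)/def2-SVP in the gas phase.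

How large is each shift of the barrier, and which way does it point? Set against B3LYP-D3(BJ)/def2-SVP, B3LYP-D3(BJ)/6-31G(d)//B3LYP-D3(BJ)/def2-SVP moves the barrier, counted from the separated molecules, by 0.7 kcal/mol, which counts as about the same, both in electronic energy in the gas phase. Set against B3LYP-D3(BJ)/def2-SVP, B3LYP-D3(BJ)/def2-TZVP//B3LYP-D3(BJ)/def2-SVP raises the barrier, counted from the separated molecules, by 4.0 kcal/mol, both in electronic energy in the gas phase. Set against B3LYP-D3(BJ)/def2-SVP, PBE0-D3(BJ)/def2-SVP//B3LYP-D3(BJ)/def2-SVP lowers the barrier, counted from the separated molecules, by 3.3 kcal/mol, both in electronic energy in the gas phase. Set against B3LYP-D3(BJ)/def2-SVP, ωB97M-V/def2-TZVP//B3LYP-D3(BJ)/def2-SVP raises the barrier, counted from the separated molecules, by 4.4 kcal/mol, both in electronic energy in the gas phase.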